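To make in `N#CC[C:1](CC#N)=[N+:7]([O-])[O-].COC[CH:5]=[O:4]>>COC[C@H:5]([C:1](CC#N)(CC#N)[N+:7](=O)[O-])[O-:4]`: C1-C5, the new bond. Nothing in the drawing comes apart, yet C1-N7 drops to a single bond and C5-O4 drops to a single bond.

The step drawn here, read from left to right, is an addition of a nitronate to an aldehyde, the carbon-carbon step of the Henry reaction.

Take the left side atom by atom. In `N#CC[C:1](CC#N)=[N+:7]([O-])[O-]`, C1 carries two cyanomethyl arms and stands doubly bonded to N7. N7 holds two oxygens, each drawn with a minus sign, and N7 itself is drawn with a plus sign. In `COC[CH:5]=[O:4]`, C5 is the aldehyde carbon: it has one hydrogen, a methoxymethyl group and the double bond to O4.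

Now the right side, `COC[C@H:5]([C:1](CC#N)(CC#N)[N+:7](=O)[O-])[O-:4]`. C1 has four single bonds there, to the two arms, to N7 and to C5. N7 keeps its plus sign, with one oxygen doubly bonded and one oxygen drawn with a minus sign. O4 is drawn with a minus sign and sits on C5, and C5 is a drawn stereocentre with hydrogen, the methoxymethyl group, O4 and C1 around it. So, as drawn, one minus sign passes from the oxygens on N7 to O4. The new bond joins the carbon that bears N7 to the carbon that bears O4. The cyano groups and the methoxy end are drawn alike on both sides.

The conventions for these notes: here the level is B3LYP-D3(BJ)/ma-def2-SVP (with p functions on hydrogen) in a conductor-like polarizable continuum model of dimethyl sulfoxide, energies are told in electronic energy and a barrier is measured from the complex of the two partners, save where something else is named; the geometries were optimised in that medium too. The bond orders are of Wiberg's kind, in the IAO basis.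

Now to the path, with C1 and C5 as the atoms to watch: at 2% of the stretch of the path in which the bonds change, the electronic energy at B3LYP-D3(BJ)/ma-def2-SVP (with p functions on hydrogen) in a conductor-like polarizable continuum model of dimethyl sulfoxide is 1.1 kcal/mol above the complex of the two partners, with C1-C5 at 2.67 Å (bond order 0.08).

Where does the transition state lie? The transition state lies at 78% of the stretch of the path in which the bonds change.

How far has the bond change come at that transition state? Judged by how far the bond change has come at the transition state, 63% (under 40% early, over 60% late), the transition state is late; the per cent of the stretch says where it lies on the way, which is another measure. Along the path the bonds change in one stage.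

How high is the barrier that C1 and C5 have to pass on their way to a bond? The calculation gives a barrier of 6.4 kcal/mol at B3LYP-D3(BJ)/ma-def2-SVP (with p functions on hydrogen) in a conductor-like polarizable continuum model of dimethyl sulfoxide, in electronic energy, above the complex of the two partners. Right beside it stands a barrier of 6.9 kcal/mol at ωB97M-V/def2-TZVP//B3LYP-D3(BJ)/ma-def2-SVP (with p functions on hydrogen) in a conductor-like polarizable continuum model of dimethyl sulfoxide, in electronic energy, above the complex of the two partners.

Back to the atoms C1 and C5, and to the bond between them: at 78% of the stretch of the path in which the bonds change, the electronic energy at B3LYP-D3(BJ)/ma-def2-SVP (with p functions on hydrogen) in a conductor-like polarizable continuum model of dimethyl sulfoxide is 6.4 kcal/mol above the complex of the two partners, with C1-C5 at 1.95 Å (bond order 0.51). The step as a whole comes out with a reaction energy of 4.9 kcal/mol at B3LYP-D3(BJ)/ma-def2-SVP (with p functions on hydrogen) in a conductor-like polarizable continuum model of dimethyl sulfoxide, in electronic energy, between the minima at the two ends of the path.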